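What does the transition state of `C[C:3](=[CH2:4])/[CH:2]=[CH:11]\[CH:8]=[CH:1]/[C:6](CC#N)=[CH2:10]>>C/[C:3]1=[CH:2]/[CH:11]=[CH:8]\[CH:1]=[C:6](\CC#N)[CH2:10][CH2:4]1` look like at the new bond, and how high is the barrier to reaching it?

The answer starts from the drawing. The chain holds four double bonds in a row: C4-C3, C2-C11, C8-C1 and C6-C10. C4 and C10 are the two methylene termini. A methyl group sits on C3 and a cyanomethyl group sits on C6, each directly next to a terminus. Joining the termini makes C4-C10, the one bond that forms, and no bond breaks as drawn. The product `C/[C:3]1=[CH:2]/[CH:11]=[CH:8]\[CH:1]=[C:6](\CC#N)[CH2:10][CH2:4]1` holds an eight-membered ring. In it C4-C3, C2-C11, C8-C1 and C6-C10 are drawn as single bonds, while C3-C2, C11-C8 and C1-C6 are drawn as double bonds.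

The step drawn here, read from left to right, is an 8 pi electrocyclic ring closure of an octatetraene. The barrier is counted from the lowest conformer of the tetraene; the reactant end of the computed path is a coiled form of the chain that lies above that conformer, so a height counted from that end is smaller and is not the barrier of the reaction.

For the analysis of the saddle point, bond orders are Wiberg bond orders in the IAO basis and charges are IAO charges, at B3LYP-D3(BJ)/def2-SVP. How long is the new bond there, and how much of its bond order is in place? How have the bonds of the chain moved by then? The termini carry different neighbours, and do they differ in charge as they meet?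

Start with the distance. The optimised transition state has C4-C10 measuring 2.35 Å at the transition state, set beside C4-C10 measuring 1.53 Å at the product end of the path. The new bond there carries a C4-C10 bond order of 0.28 at the transition state, and C4-C10 stands at 24% of its change in bond order.

Next come the bonds of the chain. The two outer bonds drawn double in the tetraene show a C4-C3 bond order of 1.55 and a C6-C10 bond order of 1.55. The two inner ones show a C2-C11 bond order of 1.54 and a C8-C1 bond order of 1.53. The bonds drawn single in the tetraene show a C3-C2 bond order of 1.28, a C11-C8 bond order of 1.31 and a C1-C6 bond order of 1.28.

Now the termini. The calculation assigns a charge of -0.26 e on C4 at the reactant end of the path and a charge of -0.25 e on C4 at the transition state. The other terminus carries a charge of -0.26 e on C10 at the reactant end of the path and a charge of -0.25 e on C10 at the transition state.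

Where does this point lie between reactant and product? Here, this is an early transition state.

What remains is the height of the climb and the place where the step ends. For these energies, unless something else is named, an energy here is an electronic energy at B3LYP-D3(BJ)/def2-TZVP on geometries from B3LYP-D3(BJ)/def2-SVP in the gas phase and a barrier is counted from the reactant at its lowest located minimum. The climb comes out as a barrier of 8.1 kcal/mol at B3LYP-D3(BJ)/def2-TZVP//B3LYP-D3(BJ)/def2-SVP in the gas phase, in electronic energy, above the reactant at its lowest located minimum. The step ends with a reaction energy of -15.3 kcal/mol at B3LYP-D3(BJ)/def2-TZVP//B3LYP-D3(BJ)/def2-SVP in the gas phase, in electronic energy, between the reactant and the product, each at its lowest located minimum.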